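The formyl member: `Fc1ccccc1[C:1]#[N+:8][S-:2].C[C:3](C=O)=[CH2:9]>>C[C@@:3]1(C=O)[S:2][N:8]=[C:1](c2ccccc2F)[CH2:9]1`. The methyl member: `Fc1ccccc1[C:1]#[N+:8][S-:2].C[C:3](C)=[CH2:9]>>C[C:3]1(C)[S:2][N:8]=[C:1](c2ccccc2F)[CH2:9]1`. Read from left to right, both reactions drawn here are of one class: each is a 1,3-dipolar cycloaddition of a nitrile sulfide to an alkene.

One group separates the two reactions: on C3 of the alkene, the formyl member carries a formyl group and the methyl member a methyl group. The nitrile sulfide is the same molecule in each. It has a benzene ring with a fluorine ortho to C1, and that ring is bonded to C1. C1 is triple-bonded to N8, and N8 is bonded to S2; N8 carries the formal positive charge and S2 the formal negative charge. The alkene in each reaction has a methylene end, C9, double-bonded to C3, and C3 bears a methyl group beside the varied group. In both reactions two bonds form, C1-C9 and S2-C3, and no bond breaks. C9-C3 drops to a single bond. C1-N8, a triple bond in the nitrile sulfide, is drawn as a double bond in the product. The varied group sits directly on C3, an atom that takes part in a new bond. Each product is a neutral five-membered ring of C3, S2, N8, C1 and C9, with the fluorophenyl group on C1 and C9 as a ring methylene. In the formyl member's product, C3 bears a methyl and a formyl group and is a stereocentre, drawn as one enantiomer. In the methyl member's product, C3 bears two methyl groups.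

A barrier means, for both members, the height above the separated molecules; every barrier below is computed at B3LYP-D3(BJ)/def2-SVP in the gas phase; no lower barrier is named where the two lie within 1.0 kcal/mol; the geometries come from B3LYP-D3(BJ)/def2-SVP for both kinds of energy, the harmonic frequencies from the same level; for the free energies every molecule counts as an ideal gas at 1 atm and 298.15 K; two freely moving molecules have become one body at the saddle point, which trades translation and rotation for vibration, and the free energy counts this trade where the electronic energy does not. In electronic energy the barrier is 3.2 kcal/mol for the formyl member and 6.7 kcal/mol for the methyl member: the formyl member has the lower barrier, by 3.5 kcal/mol. The formyl member comes to a barrier of 16.6 kcal/mol in free energy, the methyl member to one of 19.7 kcal/mol; the gap is 3.1 kcal/mol, and the lower barrier is the formyl member's. Between electronic energy and free energy the two barriers move by +13.4 kcal/mol (the formyl member) and +13.0 kcal/mol (the methyl member); with its sign, as the methyl member's barrier less the formyl member's, the gap reads +3.5 kcal/mol and then +3.1 kcal/mol: a move of 0.4 kcal/mol. Across 522 counted pairs of 364 reactions in this class, a barrier's move has a median size of 13.0 kcal/mol, a gap's move one of 0.5 kcal/mol, and eight of ten gaps move by no more than 1.0 kcal/mol; 284 of the pairs have a gap that is called in electronic energy: in free energy the order is kept in 229 of these, turned round in 1 and too close to call in 54; this pair is among those counted. As for a further pair of this class, the gap in electronic energy carries over to free energy as it is, within 1.0 kcal/mol in eight cases of ten; the barriers themselves move at least twice as far: 13.0 kcal/mol in the median against 0.5 kcal/mol; the 1.0 kcal/mol comes from the spread of the gaps' moves and says nothing of the error of the harmonic treatment. This pair's gap moves by 0.4 kcal/mol, within the allowance of 1.0 kcal/mol; the order of the two holds, with the formyl member the lower in electronic energy as in free energy.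

How often such an estimate holds was counted on some computed cases of the class; for further cases it may hold less often.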